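Which bonds must be made and which broken in the step `C[C:8]#[N+:5][CH-:10]/[C:4](C)=[C:9](/c1ccccc1)[CH3:7]>>C/[CH:8]=[N:5]/[CH:10]=[C:4](/C)[C:9](c1ccccc1)=[CH2:7]`, and what is each of its two molecules?

The step drawn here, read from left to right, is a [1,6] shift of hydrogen from a methyl group, cis to the dipole on the far carbon of the vinyl group, to the nitrile carbon of a C-vinyl nitrile ylide, giving a 2-azatriene.

H7-C8 forms and H7-C7 breaks: H7 starts on the methyl carbon C7 and ends on the nitrile carbon C8. No other bond to hydrogen is made or broken in the drawing. The reactant is a neutral molecule with two formal charges, plus on N5 and minus on C10. N5 is triply bonded to C8, which also bears a methyl group. C10 is a carbon with one hydrogen, and it is attached to the vinyl group, whose near carbon C4 bears a methyl group and whose far carbon C9 bears a phenyl ring as well as C7. The product carries no formal charges. Its backbone is an open chain of six atoms, running C8, N5, C10, C4, C9, C7, with three double bonds in it. The triple bond at N5 is a double bond on the product side, and C8 now holds the former H7. C9-C4 drops to a single bond. C4-C10 rises to a double bond, and C7-C9 rises to a double bond as well. C7 has become a methylene end, and the phenyl ring stands on C9 next to it.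

Each reaction energy is the difference between the reactant and the product, each at its lowest located minimum: what the product side has, less what the reactant side has; in this class one molecule becomes another; everything here is at B3LYP-D3(BJ)/def2-SVP in the gas phase, the geometries and harmonic frequencies too; 298.15 K, every species an ideal gas at 1 atm; the entropy term means minus the temperature times the entropy of the product side less that of the reactant side, so lost entropy shows as a plus.

This step has an electronic reaction energy of -21.2 kcal/mol; in free energy it stands at -20.0 kcal/mol: a correction of +1.2 kcal/mol.

The entropy term, taken alone, is +1.0 kcal/mol: the number of molecules does not change, so translation stays and most of rotation too; the rest of the correction, +0.2 kcal/mol, is zero-point energy and thermal enthalpy.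

Taking every class together, over 17,607 computed steps in which one molecule becomes another, none larger than 26 non-hydrogen atoms, +0.1 kcal/mol is the median correction, and from -1.6 kcal/mol to +3.1 kcal/mol lie four in five; without a class to go by, the rule by the count of molecules gives the estimate: the electronic reaction energy itself, with a margin of 3.0 kcal/mol.

Taken by itself, this class has 166 counted steps with a median correction of +2.2 kcal/mol, and +1.3 kcal/mol to +3.2 kcal/mol holds four in five; this step's own correction lies under that range.

The class's own rule puts the reaction energy in free energy of a further step of the class at its electronic reaction energy plus 2.2 kcal/mol, margin 1.0 kcal/mol (that range's widest reach from the median: at least four in five of the counted corrections are inside that margin); what the margin covers is the correction's spread, not the error of a reaction energy.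

This step by the count of molecules: -21.2 kcal/mol unchanged, against -20.0 kcal/mol from the calculation, a gap of 1.2 kcal/mol, inside the count's margin of 3.0 kcal/mol.

The class's rule, worked likewise: -21.2 kcal/mol plus 2.2 kcal/mol gives -19.0 kcal/mol, and that lies 1.0 kcal/mol from the computed -20.0 kcal/mol, inside the class's margin of 1.0 kcal/mol; of the two the class's rule lands nearer; since the class's margin is the longer side of the class's range, a step beyond the end nearer the median can still lie inside that margin.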